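The path starts at its reactant end, before any bond has started to change, and the step as drawn runs `C[S@:1](=[O:7])[CH2:8]/[CH:5]=[CH:9]/c1cccnc1>>C[S:1][O:7][C@H:9](c1cccnc1)[CH:5]=[CH2:8]`.

As drawn, from left to right, this step is a [2,3]-sigmatropic rearrangement of an allylic sulfoxide or selenoxide (the Mislow-Evans type).

What is the molecule at this end of the path? It is the sulfoxide `C[S@:1](=[O:7])[CH2:8]/[CH:5]=[CH:9]/c1cccnc1`. Sulfur S1 carries three partners: a methyl group, the oxygen O7, drawn with a double bond, and the methylene carbon C8. C8 is joined to C5, and C5 is joined to C9 by a double bond. That double bond is drawn trans, with C8 and the pyridine ring on opposite sides of it.

What sits on the reacting atoms? C8 bears two hydrogens, and C5 and C9 bear one each. C9 also bears the pyridine ring, attached through a ring carbon that has one further ring carbon between it and the ring nitrogen. O7 bears nothing beyond its bond to S1. The methyl group stays on S1 throughout the step, and the pyridine ring stays on C9.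

What stands at the other end? The product is `[CH2:8]=[CH:5][C@H:9]([O:7][S:1]C)c1cccnc1`. O7 now links S1 to C9, and S1 has two bonds, one to the methyl group and one to O7. C9 bears its hydrogen, the pyridine ring, O7 and C5. C5 and C8 make up a vinyl group, with C8 as its methylene end.

Which bonds change? The C9-O7 bond forms and the C8-S1 bond breaks. C5-C8 rises to a double bond. C9-C5 drops to a single bond, and so does S1-O7.

What happens to the stereocentre? As drawn, the reactant has it at S1 and the product has it at C9.

Which atoms make up the reacting set? S1, O7, C9, C5 and C8 form a ring of five atoms at the saddle point.

How high is that saddle point, how far have the two bonds come there, and where does this step stand among its like?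

At B3LYP-D3(BJ)/def2-SVP in the gas phase: electronic energies, counted from the minimum at the reactant end of the path; a bond's progress is the share made of its change in Wiberg bond order between the path's two ends. The step has a barrier of 12.2 kcal/mol and a reaction energy of -5.3 kcal/mol. The saddle point in numbers: C9-O7 2.05 Å (bond order 0.37) and C8-S1 2.61 Å (bond order 0.27).

On the mean the two forming and breaking bonds have come 52% of their way at the saddle point; the 43 steps of its class computed alike show a median of 45%, eight of ten between 39% and 48%: this step lies over the upper end of that span. Up to a reaction energy of -10.6 kcal/mol, their median, these steps make up the more downhill half, with saddle points at a median of 42%; the other half at 47%: in this class the bonds have come less far at the saddle points of the more downhill steps; this step is of the less downhill half. Three classes, computed alike and ordered by their median reaction energies, each with that median and, behind it, the median of how far the bonds have come at its saddle points: 524 steps of the kind a 1,3-dipolar cycloaddition of a sulfine (a thiocarbonyl oxide) to an alkyne: -57.1 kcal/mol, 30%; this step's own class, 43 steps: -10.6 kcal/mol, 45%; 40 steps of the kind an uncatalysed transfer of two hydrogens from an alcohol to a carbonyl group: +5.8 kcal/mol, 51%. On a next step of this step's class allow for 6 points to either side of the class's median: eight of ten or more of its steps lie within that; less far the more downhill that next step is. Oxidised sulfur needs a larger basis than def2-SVP. With the geometries unchanged, a better level, ωB97M-V/def2-TZVP, gives this step a barrier of 25.1 kcal/mol and a reaction energy of +3.1 kcal/mol. In electronic energy the step is therefore uphill, not downhill. At ωB97M-V/def2-TZVP the median reaction energy for this step's class would be about -2 kcal/mol in place of -10.6 kcal/mol. At ωB97M-V/def2-TZVP the median reaction energy for the 1,3-dipolar cycloaddition of a sulfine to an alkyne would be about -49 kcal/mol in place of -57.1 kcal/mol. By experiment, the equilibrium between an allylic sulfoxide and its sulfenate usually lies on the side of the sulfoxide.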